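Two bonds are at stake in `c1(c(Sc2c3ncnc-3n[c:7]([nH]2)[Cl:1])cccc1)C.C[NH:5]C>>[c:7]1([nH]c(c2-c(ncn2)n1)Sc1ccccc1C)[NH+:5](C)C.[Cl-:1]`: C7-N5 forms and C7-Cl1 breaks. The drawing shows an attack by a neutral amine at a chlorine-bearing heteroaryl carbon. The substrate holds a six-membered ring fused to a five-membered ring, and a sulfur links it to a benzene ring with a methyl group. C7 bears Cl1 and has two ring nitrogens as neighbours, one of which carries a hydrogen. In the dimethylamine, N5 carries two methyl groups and one hydrogen. In the product, N5 bears a formal positive charge and keeps that hydrogen, and Cl1 stands apart as an anion.

How high is the saddle point between these two sides? What kind of energy does that height mean, and from what is it counted? Do those choices change the number, and by how much?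

A convention has to come first: gas-phase electronic energy is meant, counted from the separate molecules, except where stated. Energies and coordinates were computed with a neural network potential, OrbMol v2. What height belongs to the saddle point under that convention? The calculation shows a 13.6 kcal/mol barrier, in electronic energy, above the separate molecules. The barrier is that of a single starting conformer.

Is that figure the whole answer? The next thing to know is what free energy does to it. The treatment of low modes after Grimme gives each vibration an entropy between that of a harmonic oscillator and that of a free rotor, closer to the rotor the softer the vibration, while zero-point energy and enthalpy stay harmonic. The barrier measured from the separate molecules goes up by 14.7 kcal/mol as free energy (low modes after Grimme, at 298 K and 1 atm) is used instead of electronic energy. The saddle point then stands at a 28.3 kcal/mol barrier, in free energy, above the separated molecules.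

One choice remains to be tested. From where is the barrier counted: from the molecules apart, or from the pair that the two partners form? The electronic barrier is 8.2 kcal/mol higher from the partners' complex than from the separate molecules. That zero gives a 21.8 kcal/mol barrier, in electronic energy, above the partners' complex. For free energy, the same zero gives a 23.9 kcal/mol barrier, in free energy, above the complex of the two partners.

Where does the step lead? This step has a reaction energy of -17.3 kcal/mol, in electronic energy, between the path's two minima, where the products lie together as an ion pair (counted from the reactants' complex, not from the separated molecules). The potential mimics ωB97M-V/def2-TZVPD. To match DFT on similar steps, the energy of the saddle point was lowered by three tenths of a kcal/mol.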